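As drawn, the reactant `[H]/[C-:6]=N/[NH+:7]=[CH2:1]` is an open chain of four heavy atoms. At one end stands C6, a carbon with a formal negative charge and a single hydrogen, doubly bonded to an unlabelled nitrogen. That nitrogen is joined to N7, which carries a hydrogen and the formal positive charge and is doubly bonded to the methylene carbon C1. The product `N1=[CH:6][CH2:1][NH:7]1` is a four-membered ring. To reach it, C1-C6 forms between the two chain ends, and C1-N7 drops to a single bond. Both carbons bear hydrogens only.

The forecaster reasoned that this would be a four-electron closure of a conjugated chain, helped by the cancelling of the two formal charges. It reasoned that twisting the chain ends toward each other would cost delocalization, and that the small ring would be costly too. The forecaster argued that the meeting of a nucleophilic and an electrophilic carbon should ease the climb compared with a neutral diene, yet expected something other than a free recombination of ions. The forecaster pictured a saddle point with the new bond still long, but thought that ionic attraction would draw the termini somewhat closer than in a neutral diene.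

How close are the chain ends at the saddle point? The optimised structure has C1-C6 measuring 2.34 Å at the transition state, against C1-C6 measuring 1.50 Å at the product end of the path. On this distance, the blind forecast of 2.10 Å for C1-C6 at the transition state was 0.24 Å too short. For what comes next, the charges are IAO charges and the bond orders are of Wiberg's kind, in the IAO basis, at B3LYP-D3(BJ)/def2-SVP. By that count, C1-C6 has covered 35% of the way to its product bond order at the transition state, and the structure shows a bond order of 1.33 for C1-N7. The transition state is early.

There remains the height of the climb. As a convention, what follows is electronic energy at ωB97M-V/def2-TZVP on geometries from B3LYP-D3(BJ)/def2-SVP in the gas phase wherever nothing else is named, with each barrier counted from the minimum at the reactant end of the path. The calculation finds a barrier of 7.3 kcal/mol in electronic energy above the minimum at the reactant end of the path at ωB97M-V/def2-TZVP//B3LYP-D3(BJ)/def2-SVP in the gas phase. The blind forecast of 24.0 kcal/mol for the barrier in electronic energy above the minimum at the reactant end of the path at ωB97M-V/def2-TZVP//B3LYP-D3(BJ)/def2-SVP in the gas phase was 16.7 kcal/mol too high. The ring lies at a -50.0 kcal/mol reaction energy in electronic energy between the minima at the two ends of the path at ωB97M-V/def2-TZVP//B3LYP-D3(BJ)/def2-SVP in the gas phase.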